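Start with what the drawing shows. In `CC(=O)[CH:6]=[N+:1]=[N-:9]` the carbon C6 carries an acetyl group and a hydrogen, and it is joined to N1, which is joined to the terminal N9. In `CC(=O)[C:7](C)=[CH2:3]` the alkene carbon C7 carries a methyl group and an acetyl group, while C3 is a plain methylene end. The product `CC(=O)[C@@H:6]1[N:1]=[N:9][C@:7](C)(C(C)=O)[CH2:3]1` is a ring in which C6 is bonded to C3 and N9 to C7. Two bonds form: C6-C3 is a new bond, and N9-C7 is a new bond. C6-N1 drops to a single bond, and C3-C7 drops to a single bond. At the saddle point the reacting atoms form a ring of five atoms.

What must be settled before any energy is quoted? The convention: energies are given in electronic energy at B3LYP-D3(BJ)/def2-SVP in the gas phase, unless something else is named, and a barrier is counted from the separated molecules. The saddle point and the minima on both sides were optimised at B3LYP-D3(BJ)/def2-SVP, and every other level named below is a single point on those structures.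

How much does the quoted barrier depend on the level chosen for the energy? Which way does each change of level push it, and by how much? A sceptic takes the levels one by one, beginning with those that share a name with the geometry's own.

With the other double-zeta basis set and the same dispersion term, going from B3LYP-D3(BJ)/def2-SVP to B3LYP-D3(BJ)/6-31G(d)//B3LYP-D3(BJ)/def2-SVP, in electronic energy in the gas phase, moves the barrier, counted from the separated molecules, by 0.8 kcal/mol, which counts as about the same. Next, going from B3LYP-D3(BJ)/def2-SVP to B3LYP/6-31G(d)//B3LYP-D3(BJ)/def2-SVP, in electronic energy in the gas phase, raises the barrier, counted from the separated molecules, by 8.1 kcal/mol. With the triple-zeta basis set, going from B3LYP-D3(BJ)/def2-SVP to B3LYP-D3(BJ)/def2-TZVP//B3LYP-D3(BJ)/def2-SVP, in electronic energy in the gas phase, raises the barrier, counted from the separated molecules, by 4.1 kcal/mol. Two levels with other names remain. For one of them, going from B3LYP-D3(BJ)/def2-SVP to ωB97X-D/def2-TZVP//B3LYP-D3(BJ)/def2-SVP, in electronic energy in the gas phase, raises the barrier, counted from the separated molecules, by 7.0 kcal/mol. For the other, going from B3LYP-D3(BJ)/def2-SVP to ωB97M-V/def2-TZVP//B3LYP-D3(BJ)/def2-SVP, in electronic energy in the gas phase, raises the barrier, counted from the separated molecules, by 4.9 kcal/mol.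

What are the barriers themselves? The starting value is a barrier of 8.4 kcal/mol in electronic energy above the separated molecules at B3LYP-D3(BJ)/def2-SVP in the gas phase. The single point that comes next yields a barrier of 7.6 kcal/mol in electronic energy above the separated molecules at B3LYP-D3(BJ)/6-31G(d)//B3LYP-D3(BJ)/def2-SVP in the gas phase. The calculation then finds a barrier of 16.5 kcal/mol in electronic energy above the separated molecules at B3LYP/6-31G(d)//B3LYP-D3(BJ)/def2-SVP in the gas phase. The same saddle point has a barrier of 12.5 kcal/mol in electronic energy above the separated molecules at B3LYP-D3(BJ)/def2-TZVP//B3LYP-D3(BJ)/def2-SVP in the gas phase. Then comes a barrier of 15.4 kcal/mol in electronic energy above the separated molecules at ωB97X-D/def2-TZVP//B3LYP-D3(BJ)/def2-SVP in the gas phase. The remaining entry is a barrier of 13.3 kcal/mol in electronic energy above the separated molecules at ωB97M-V/def2-TZVP//B3LYP-D3(BJ)/def2-SVP in the gas phase.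

And what separates the two sides of the step? The optimisation itself ends with a reaction energy in electronic energy between the separate, relaxed molecules of the two sides at B3LYP-D3(BJ)/def2-SVP in the gas phase that comes to -25.3 kcal/mol. Computed on the same structures is a reaction energy in electronic energy between the separate, relaxed molecules of the two sides at B3LYP-D3(BJ)/def2-TZVP//B3LYP-D3(BJ)/def2-SVP in the gas phase that comes to -19.4 kcal/mol. Outside that comparison, ωB97M-V/def2-TZVP, which benchmarks usually find more accurate, gives this step a reaction energy of -31.2 kcal/mol on the same geometries.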